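Which bonds have to be made and which have to be broken in `CC(C)CCC[S@H+:3][SiH2-:7]>>CC(C)CCC[S:3][SiH3:7]`?

As drawn, from left to right, this step is a shift of a hydrogen from sulfur to silicon in the Lewis adduct of a silylene with a single thiol molecule, the second half of the insertion into the S-H bond, computed in the gas phase.

Si7-H3 is the new bond, and S3-H3 is the bond that breaks. Start on the left side. The reactant is neutral overall but carries two formal charges, a plus on S3 and a minus on Si7. S3 has three bonds there: to H3, to Si7 and to a carbon chain. From S3 the chain runs through three methylene groups to a carbon bearing two methyl groups. Si7 has three bonds: to S3 and to two hydrogens. Now take the right side. The product is a neutral molecule with no formal charge on any atom. S3 has two bonds there, one to the chain and one to Si7. Si7 has four bonds: to S3, to the former H3 and to its two other hydrogens. The group on S3 is a silyl group.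

The energies are electronic, in the gas phase; a reaction energy is the difference between the reactant and the product, each at its lowest located minimum; both levels are run on one set of geometries, from B3LYP-D3(BJ)/def2-SVP. From B3LYP-D3(BJ)/def2-SVP to ωB97M-V/def2-TZVP this step's reaction energy goes from -43.3 kcal/mol to -44.3 kcal/mol, a shift of -1.0 kcal/mol. Within the class, over 141 counted steps, the shift has a median of -1.7 kcal/mol, eight of ten from -2.5 kcal/mol to -0.9 kcal/mol; among those counted, this step lies inside that span. Given a further step of the class, take 1.7 kcal/mol off the value at B3LYP-D3(BJ)/def2-SVP, and the result estimates that step's reaction energy at ωB97M-V/def2-TZVP, allowing 0.8 kcal/mol, as far as that span reaches from the median; such a margin covers the move from one level to the other and says nothing of the error left at the second. For this step the rule yields -43.3 kcal/mol less 1.7 kcal/mol, that is -45.0 kcal/mol; the value computed at ωB97M-V/def2-TZVP is -44.3 kcal/mol; the two values lie 0.7 kcal/mol apart, inside the margin; the rule aside, 1.0 kcal/mol separates the value at B3LYP-D3(BJ)/def2-SVP from the value at ωB97M-V/def2-TZVP.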